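Two molecules enter each reaction. The imine `[H]/N=C\C` is common to both, and its partner is an alcohol: `CCCO` in the methyl member and `NCCO` in the amino member. For the methyl member the labelled reaction is `[H]/[N:7]=[CH:3]\C.C[CH2:5][CH2:8][OH:6]>>[O:6]=[CH2:8].C[CH:3]([NH2:7])[CH2:5]C`. In the alcohol, H6 sits on O6, O6 on C8, and C8 on C5. In the imine, C3 is doubly bonded to N7 and carries a methyl group. Between reactants and products C5-C3 forms, H6-N7 forms, C8-C5 breaks and O6-H6 breaks. C8-O6 rises to a double bond, which gives formaldehyde, and C3-N7 drops to a single bond, which gives an amine. At the transition state the reacting atoms form a ring of six atoms. The varied group stands directly on C5, an atom that gives up one carbon-carbon bond and receives another. The methyl member has a methyl group there and the amino member an amino group, and nothing else differs.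

From the structures alone, the forecaster reasoned that C5 would keep electron density as its bond to C8 stretched. It reasoned that the lone pair of an amino nitrogen on C5 could overlap with the orbital developing there. The forecaster thought that the same donation would weaken the bond from C5 to C8 in the reactant, and that a methyl group could offer only weak support of this kind. A contact between the amino nitrogen and the migrating hydrogen might help further, though the forecaster judged this the smaller effect. The amino member was therefore expected to have the lower barrier. The forecaster expected a moderate margin, since it thought that the charge at C5 would be only partial.

For the energies, the level is B3LYP-D3/TZVP in the gas phase and the energies are given in electronic energy, unless something else is named; a barrier is counted from the separate reactants, each as the data set optimised it on its own. The energies are the RGD1 data set's own, at B3LYP-D3/TZVP; the set assigned each saddle point to its reaction with a trained classifier and reports no path followed from any of them at a DFT level; bond orders and charges are ours, at B3LYP-D3(BJ)/def2-SVP on the data set's geometries. On the two barriers: the blind forecast that the amino member would have the lower barrier holds: the barrier in electronic energy at B3LYP-D3/TZVP in the gas phase (above the separate reactants, each as the data set optimised it on its own) for the methyl member, 56.5 kcal/mol, is higher than that for the amino member, 52.4 kcal/mol. The difference comes as follows: the barrier in electronic energy at B3LYP-D3/TZVP in the gas phase (above the separate reactants, each as the data set optimised it on its own) of the amino member lies 4.1 kcal/mol below that of the methyl member. As to its size, the blind forecast of 3.0 kcal/mol for the gap by which the amino member would lie below the other, both barriers taken in electronic energy at B3LYP-D3/TZVP in the gas phase (above the separate reactants, each as the data set optimised it on its own), came out 1.1 kcal/mol too small, which counts as a hit.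

The two saddle points are next. For what concerns the bonds, by bond order is meant the Wiberg bond order in the IAO basis, at B3LYP-D3(BJ)/def2-SVP on the data set's geometries. The group stands on C5, and the bonds to ask about are those of C5. In the methyl member, at the transition state of the methyl member, C5-C3 is less advanced than C8-C5, and at the transition state of the methyl member, C8-C5 is less advanced than O6-H6. In the amino member, C8-C5 is further along than C5-C3 at the transition state of the amino member, and O6-H6 is further along than C8-C5 at the transition state of the amino member. The optimised saddle point of the methyl member shows C5-C3 at 2.48 Å and H6-N7 at 1.06 Å and C8-C5 at 2.18 Å and O6-H6 at 1.57 Å at the transition state of the methyl member. That of the amino member shows C5-C3 at 2.48 Å and H6-N7 at 1.04 Å and C8-C5 at 2.20 Å and O6-H6 at 1.65 Å at the transition state of the amino member. Set side by side, the two members are about the same in the C5-C3 distance, the H6-N7 distance, the C8-C5 distance, the mean share of their change in bond order that the four forming and breaking bonds have made and the synchronicity, all at the transition state. On position, the transition state is late in both members. For the products, the reaction energy in electronic energy at B3LYP-D3/TZVP in the gas phase (between the molecules of the two sides, each as the data set optimised it on its own) for the methyl member, -0.2 kcal/mol, and that for the amino member, -0.9 kcal/mol, are about the same. One distance remains, that of the hydroxyl hydrogen to its oxygen: O6-H6 at the transition state of the amino member, 1.65 Å, is longer than that bond at the transition state of the methyl member, 1.57 Å. Which O6-H6 distance goes with which barrier in this pair? In this pair the lower barrier in electronic energy at B3LYP-D3/TZVP in the gas phase goes with the longer O6-H6 distance at the transition state.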